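Student: If I quote a barrier for the fragmentation of `N#CCN(N)N`, how much does the number depend on the level at which it is evaluated?

Tutor: Start with the molecule as drawn, `N#[C:1][CH2:2][N:3](N)[NH2:5]`. The central nitrogen N3 carries three groups: two amino groups, one of them holding N5, and the methylene carbon C2. C2 in turn bears the cyano group, whose carbon is C1. So the nitrile carbon and the amino nitrogen N5 are separated by two atoms, C2 and N3, and these four atoms are the ones that react.

Now look at the products, `N[N:3]=[CH2:2]` and `N#[C:1][NH2:5]`. The cyano carbon has left the methylene group and sits on the amino nitrogen. To get there, C2-C1 breaks and N3-N5 breaks, while N5-C1 forms. What remains of the old skeleton is C2 and N3 with the untouched amino group, and C2-N3 rises to a double bond. At the saddle point the reacting atoms C1, C2, N3 and N5 form a ring of four atoms.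

The saddle point and the minima on both sides of it were optimised once, and every other level is a single point on those same structures. Before any energy, the convention: the level is B3LYP-D3(BJ)/def2-SVP in the gas phase and the energies are given in electronic energy, unless something else is named; a barrier is counted from the minimum at the reactant end of the path.

That leaves your question in sharper form. What does the dispersion term do to this barrier? What does each of the other levels do to it? How high is the barrier at each of them?

Take the dispersion term as the opening item: at B3LYP-D3(BJ)/def2-SVP, in electronic energy, the D3(BJ) dispersion term moves the barrier, counted from the minimum at the reactant end of the path, by 0.1 kcal/mol, which counts as about the same.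

Next comes the change of level on the same optimised structures. For the one, going from B3LYP-D3(BJ)/def2-SVP to M06-2X/def2-TZVP//B3LYP-D3(BJ)/def2-SVP, in electronic energy in the gas phase, raises the barrier, counted from the minimum at the reactant end of the path, by 10.2 kcal/mol. For the other, going from B3LYP-D3(BJ)/def2-SVP to ωB97M-V/def2-TZVP//B3LYP-D3(BJ)/def2-SVP, in electronic energy in the gas phase, raises the barrier, counted from the minimum at the reactant end of the path, by 8.0 kcal/mol.

With the shifts stated, the barriers themselves can be set side by side in one line, and that line is what you need to keep in mind when you quote a value for this step: the barrier in electronic energy above the minimum at the reactant end of the path in the gas phase, always with the saddle point and the minima on both sides as optimised at B3LYP-D3(BJ)/def2-SVP, comes to 60.5 kcal/mol at B3LYP-D3(BJ)/def2-SVP, 60.6 kcal/mol at B3LYP/def2-SVP, 70.7 kcal/mol at M06-2X/def2-TZVP and 68.4 kcal/mol at ωB97M-V/def2-TZVP.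

The products deserve a paragraph of their own, counted between the minima at the two ends. At the level of the geometry the calculation finds a reaction energy in electronic energy between the minima at the two ends of the path at B3LYP-D3(BJ)/def2-SVP in the gas phase that comes to -14.1 kcal/mol. With the dispersion term left out there is a reaction energy in electronic energy between the minima at the two ends of the path at B3LYP/def2-SVP//B3LYP-D3(BJ)/def2-SVP in the gas phase that comes to -15.6 kcal/mol. The single points on these structures yield a reaction energy in electronic energy between the minima at the two ends of the path at M06-2X/def2-TZVP//B3LYP-D3(BJ)/def2-SVP in the gas phase that comes to -9.0 kcal/mol. The remaining level has a reaction energy in electronic energy between the minima at the two ends of the path at ωB97M-V/def2-TZVP//B3LYP-D3(BJ)/def2-SVP in the gas phase that comes to -8.7 kcal/mol.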